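`C[Si](C)(C)O[C:7]1=[C:3](C)[CH2:9][O:6][C:1](=O)[CH2:4]1`

Two bonds have to break, C4-C1 and C9-O6, in the step `C[Si](C)(C)O[C:7]1=[C:3](C)[CH2:9][O:6][C:1](=O)[CH2:4]1>>C[Si](C)(C)O[C:7]([C:3](C)=[CH2:9])=[CH2:4].O=[C:1]=[O:6]`. As drawn, from left to right, this step is a retro-hetero-Diels-Alder loss of carbon dioxide from a 3,6-dihydro-2-pyranone to a diene. The reactant `C[C:3]1=[C:7](O[Si](C)(C)C)[CH2:4][C:1](=O)[O:6][CH2:9]1` is a six-membered ring with one ring oxygen, and an ester group forms part of that ring. Going round it from the carbonyl carbon, the atoms are C1, C4, C7, C3, C9 and O6, and O6 closes the ring back to C1. C1 also carries the exocyclic carbonyl oxygen. C7 and C3 share the ring's double bond; C7 bears a trimethylsilyloxy group and C3 a methyl group. C4 and C9 are methylene carbons. One cyclic molecule gives two open ones on the product side. The diene `[CH2:9]=[C:3](C)[C:7](=[CH2:4])O[Si](C)(C)C` has the carbon chain C4, C7, C3, C9, and carbon dioxide `O=[C:1]=[O:6]` contains C1, O6 and the carbonyl oxygen. The drawing shows no bond between atoms that were unbonded in the reactant. C4-C7 rises to a double bond, and C3-C9 rises to a double bond. C7-C3 drops to a single bond between them. O6-C1 rises to a double bond. The geometries come from B3LYP-D3(BJ)/def2-SVP and stay the same at both levels; the comparison is of electronic energies in the gas phase; a reaction energy is the difference between the separate, relaxed molecules of the two sides. This step's reaction energy is -1.1 kcal/mol at B3LYP/def2-SVP and 3.0 kcal/mol at B3LYP-D3(BJ)/def2-SVP, a shift of +4.1 kcal/mol; the two levels give the reaction energy opposite signs. Over 492 counted steps of this class, shifts run from +3.6 kcal/mol to +5.9 kcal/mol in eight cases of ten, with a median of +4.3 kcal/mol; this step is among those counted and lies inside that span. With a further step of this class in hand, the reaction energy at B3LYP-D3(BJ)/def2-SVP is estimated as the one at B3LYP/def2-SVP plus 4.3 kcal/mol, with a margin of 1.6 kcal/mol (how far the span above reaches from its median); what the margin covers is the shift's spread among the counted steps, not the error of either level. This step by the rule: -1.1 kcal/mol plus 4.3 kcal/mol comes to 3.2 kcal/mol, against 3.0 kcal/mol at B3LYP-D3(BJ)/def2-SVP; 0.2 kcal/mol apart, inside the margin.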